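`N#CC[C@@H:1]1[CH2:8][C:2](c2ccccc2)=[N:3]1`

A cyanomethyl group sits on C1 and a phenyl group on C2 in the step `N#CC[C@@H:1]1[CH2:8][C:2](c2ccccc2)=[N:3]1>>N#CC/[CH:1]=[N:3]\[C:2](c1ccccc1)=[CH2:8]`. The four-membered ring of the reactant consists of C1, C8, C2 and N3. C1 carries the cyanomethyl group and one hydrogen, and it is a stereocentre as drawn. C8 is a ring methylene joined to C1 and C2. N3 has no substituent: it holds a single bond to C1 and a double bond to C2. Reading across the arrow, C8-C1 breaks, and no new bond forms between atoms that were apart. C8-C2 rises to a double bond, N3-C1 rises to a double bond, and C2-N3 drops to a single bond. The ring is gone in the product, where C8 has become a methylene end on C2. The phenyl group stays on C2, and the cyanomethyl group stays on C1.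

As drawn, from left to right, this step is a four-electron ring opening of a 1-azetine.

The saddle point of this step and the minima on both sides were optimised at B3LYP-D3(BJ)/def2-SVP, and each other level here is a single point on those geometries. How high is the barrier at each level, and how far does the number differ from one level to the next? The level is B3LYP-D3(BJ)/def2-SVP in the gas phase and the energies are given in electronic energy, unless something else is named; a barrier is counted from the reactant at its lowest located minimum.

Two further levels stand beside the geometry's own, and the shifts come before the barriers. The calculation finds that going from B3LYP-D3(BJ)/def2-SVP to M06-2X/6-31G(d)//B3LYP-D3(BJ)/def2-SVP, in electronic energy in the gas phase, raises the barrier, counted from the reactant at its lowest located minimum, by 4.5 kcal/mol. For the second of these levels, going from B3LYP-D3(BJ)/def2-SVP to PBE0-D3(BJ)/def2-SVP//B3LYP-D3(BJ)/def2-SVP, in electronic energy in the gas phase, raises the barrier, counted from the reactant at its lowest located minimum, by 3.6 kcal/mol. As for the barriers themselves in the calculation, keeping the structures of the saddle point and of the minima on both sides as B3LYP-D3(BJ)/def2-SVP gave them, the barrier in electronic energy above the reactant at its lowest located minimum in the gas phase is 39.6 kcal/mol at B3LYP-D3(BJ)/def2-SVP, 44.1 kcal/mol at M06-2X/6-31G(d) and 43.2 kcal/mol at PBE0-D3(BJ)/def2-SVP.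

One question remains open: what separates the two sides in energy, the ring `N#CC[C@@H]1CC(c2ccccc2)=N1` on the left and the open chain `C=C(/N=C\CC#N)c1ccccc1` on the right? The calculation gives a reaction energy in electronic energy between the separate, relaxed molecules of the two sides at B3LYP-D3(BJ)/def2-SVP in the gas phase that comes to 0.5 kcal/mol. Computed for the same two sides, the step has a reaction energy in electronic energy between the separate, relaxed molecules of the two sides at M06-2X/6-31G(d)//B3LYP-D3(BJ)/def2-SVP in the gas phase that comes to 4.7 kcal/mol. The last entry for the step is a reaction energy in electronic energy between the separate, relaxed molecules of the two sides at PBE0-D3(BJ)/def2-SVP//B3LYP-D3(BJ)/def2-SVP in the gas phase that comes to 6.0 kcal/mol.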